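`C[S@:4](=O)[O:3][CH2:9][C:1]#[C:7]c1cccnc1`

Start with the ring of five atoms that the reacting atoms form at the saddle point: S4, O3, C9, C1 and C7. Where do those atoms sit in the molecules you are given? Here is the reaction as drawn: `C[S@:4](=O)[O:3][CH2:9][C:1]#[C:7]c1cccnc1>>C[S@:4](=O)(=[O:3])[C:7](c1cccnc1)=[C:1]=[CH2:9]`. The step drawn here, read from left to right, is a [2,3] rearrangement of a propargyl sulfinate to an allenyl sulfone.

Take the left side. S4 carries a methyl group, a doubly bonded oxygen and O3. O3 links to the methylene carbon C9, C9 is joined to C1, and C1 is triply bonded to C7, which bears the pyridine ring. Now look at the right side. S4 is bonded to C7, O3 is doubly bonded to S4, and C9 is a methylene end, doubly bonded to C1. What has to happen, then? C7-S4 forms. C9-O3 breaks. C1-C9 rises to a double bond, and O3-S4 rises to a double bond. C7-C1 is drawn triple on the left and double on the right.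

You have the bonds, but what about the energy? The saddle point and the minima on both sides were optimised at B3LYP-D3(BJ)/def2-SVP, and each other level you meet here is a single point on those geometries. Three questions are open. How high is the barrier at the level of the optimisation? What do the two other levels give for the same saddle point? And how do the two ends of the step compare? Before any number, you need the convention: barriers are counted from the reactant at its lowest located minimum; unless something else is named they are given in electronic energy, in the gas phase, at B3LYP-D3(BJ)/def2-SVP.

Your starting figure is a barrier of 34.0 kcal/mol in electronic energy above the reactant at its lowest located minimum at B3LYP-D3(BJ)/def2-SVP in the gas phase. The next single point brings a barrier of 29.8 kcal/mol in electronic energy above the reactant at its lowest located minimum at PBE0-D3(BJ)/def2-SVP//B3LYP-D3(BJ)/def2-SVP in the gas phase. The remaining single point brings a barrier of 34.5 kcal/mol in electronic energy above the reactant at its lowest located minimum at ωB97X-D/def2-SVP//B3LYP-D3(BJ)/def2-SVP in the gas phase.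

What about the two ends of the step? The optimised minima give a reaction energy of 1.6 kcal/mol in electronic energy between the reactant and the product, each at its lowest located minimum at B3LYP-D3(BJ)/def2-SVP in the gas phase. For the same pair of minima, the calculation continues with a reaction energy of -2.3 kcal/mol in electronic energy between the reactant and the product, each at its lowest located minimum at PBE0-D3(BJ)/def2-SVP//B3LYP-D3(BJ)/def2-SVP in the gas phase. The remaining entry is a reaction energy of -0.3 kcal/mol in electronic energy between the reactant and the product, each at its lowest located minimum at ωB97X-D/def2-SVP//B3LYP-D3(BJ)/def2-SVP in the gas phase.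

Now set each single point against the level of the optimisation, in the same sequence. Going from B3LYP-D3(BJ)/def2-SVP to PBE0-D3(BJ)/def2-SVP//B3LYP-D3(BJ)/def2-SVP, in electronic energy in the gas phase, lowers the barrier, counted from the reactant at its lowest located minimum, by 4.2 kcal/mol. For the remaining level, going from B3LYP-D3(BJ)/def2-SVP to ωB97X-D/def2-SVP//B3LYP-D3(BJ)/def2-SVP, in electronic energy in the gas phase, moves the barrier, counted from the reactant at its lowest located minimum, by 0.5 kcal/mol, which counts as about the same. Outside that comparison, ωB97M-V/def2-TZVP, which benchmarks usually find more accurate, gives this step a barrier of 28.0 kcal/mol and a reaction energy of -12.1 kcal/mol on the same geometries.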